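What the forecaster could see was the pair of structures and the bonds that change; what it could not see was any number of the calculation. The step as drawn is `C[C:2](=[CH2:4])[C:3](F)=[CH2:1].CC(C)OC[CH:6]=[O:9]>>CC(C)OC[C@@H:6]1[CH2:4][C:2](C)=[C:3](F)[CH2:1][O:9]1`.

As drawn, from left to right, this step is a hetero-Diels-Alder reaction of a diene with a heterodienophile.

Partner A is `[CH2:4]=[C:2](C)[C:3](=[CH2:1])F`, which bears C1, C2, C3 and C4, and partner B is `CC(C)OC[CH:6]=[O:9]`, which bears C6 and O9. In partner A, C2 carries a methyl group and C3 carries the fluorine, and in partner B the aldehyde carbon C6 carries an isopropoxymethyl group. Two bonds form, C4-C6 and C1-O9, and they close a six-membered ring in the product. C2-C3 rises to a double bond, while C4-C2, C3-C1 and C6-O9 each drop to a single bond.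

How high should the barrier be? The forecaster reasoned that only an ether-bearing methylene activated the aldehyde and that no acid was present. It expected the climb to come from three costs: distorting the diene into its reacting shape, attacking a carbonyl with no catalyst, and the entropy lost when two molecules associate. The forecaster concluded that these costs would fix the barrier in free energy.

Which of the two new bonds should be the shorter at the transition state? The forecaster reasoned that C6 was the electrophilic site and that the diene end with the most electron density would reach it first. The forecaster argued that the methyl group on C2 pushed density toward C4. Donation from the fluorine on C3 onto C1 should soften the C1-O9 half and still leave it lagging. The forecaster expected C4-C6 to be the more advanced bond and C1-O9 to be noticeably longer, since it thought that bonding to a carbonyl oxygen was the slower part of such a step.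

Where should the transition state lie along the path? The forecaster pictured one bond partly formed and the other less so. It concluded that the transition state would sit centrally between reactants and product.

So how high is the barrier in the calculation? The level is ωB97M-V/def2-TZVP//B3LYP-D3(BJ)/def2-SVP in the gas phase, the energies are given in free energy (low modes after Grimme, 1 M) and a barrier is counted from the separated molecules, unless something else is named. The transition state computed for this step is the exo one. Shaping the two molecules for the saddle point has its price: the electronic distortion energy of partner B at B3LYP-D3(BJ)/def2-SVP in the gas phase, 16.1 kcal/mol, is smaller than that of partner A, 25.5 kcal/mol. The distorted pair then meets with an electronic interaction energy of -21.3 kcal/mol between the two distorted partners at the transition state at B3LYP-D3(BJ)/def2-SVP in the gas phase. In electronic energy the climb stands at a barrier of 20.4 kcal/mol at B3LYP-D3(BJ)/def2-SVP in the gas phase, in electronic energy, above the separated molecules. In free energy the calculation arrives at a barrier of 39.1 kcal/mol at ωB97M-V/def2-TZVP//B3LYP-D3(BJ)/def2-SVP in the gas phase, in free energy (low modes after Grimme, 1 M), above the separated molecules; the blind forecast of 32.0 kcal/mol for the barrier in free energy (low modes after Grimme, 1 M) above the separated molecules at ωB97M-V/def2-TZVP//B3LYP-D3(BJ)/def2-SVP in the gas phase turned out 7.1 kcal/mol too low. The step as a whole carries a -10.3 kcal/mol reaction energy at ωB97M-V/def2-TZVP//B3LYP-D3(BJ)/def2-SVP in the gas phase, in free energy (low modes after Grimme, 1 M), between the separate, relaxed molecules of the two sides.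

What do the two new bonds look like at the saddle point? At the carbon end the optimised structure has C4-C6 at 1.98 Å at the transition state. The forecast of 2.05 Å for C4-C6 turned out 0.07 Å too long, which counts as a hit. The oxygen end of the diene's reach comes next, with C1-O9 at 2.10 Å. The forecast of 2.40 Å for C1-O9 turned out 0.30 Å too long. Once the ring has closed, the path arrives at C4-C6 at 1.53 Å at the product end of the path and C1-O9 at 1.40 Å.

That leaves the place of the transition state on the path. The bond orders are of Wiberg's kind, in the IAO basis and the charges are IAO charges, at B3LYP-D3(BJ)/def2-SVP. How far have the two new bonds come? They carry a bond order of 0.50 for C4-C6 at the transition state and a bond order of 0.33 for C1-O9. The bonds of the old framework stand at a bond order of 1.33 for C2-C3, a bond order of 1.37 for C4-C2 and a bond order of 1.48 for C3-C1, and the carbonyl shows a bond order of 1.42 for C6-O9. Measured along the whole change, C4-C6 stands at 50% of its change in bond order, and C1-O9 stands at 33% of its change in bond order. At the transition state, C4-C6 is further along than C1-O9. On average the two forming bonds stand at 42% of their change in bond order at the transition state, with a synchronicity of 0.80 at the transition state. In the calculation, the path has a single stage. The blind forecast that the transition state would be central holds: the transition state is central.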